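`COC[N:4]=[N+:1]=[N-:7].CO[C:3](C)=[CH2:9]`

Let us begin with what the drawing shows us at the reacting atoms. On one side N4 carries a methoxymethyl group, N1 stands between N4 and N7 with a formal plus charge, and N7, the end atom, has a formal minus charge and no substituent. On the other side C3 carries a methoxy group and a methyl group, while C9 is a methylene end. Here is the whole step on the board: `COC[N:4]=[N+:1]=[N-:7].CO[C:3](C)=[CH2:9]>>COC[N:4]1[N:1]=[N:7][CH2:9][C@:3]1(C)OC`.

As drawn, from left to right, this step is a 1,3-dipolar cycloaddition of an azide to an alkene.

Reading the two sides, we see that N4-C3 and N7-C9 are the two bonds that form. C3-C9 drops to a single bond, and N4-N1 drops to a single bond as well. At the saddle point, the reacting atoms N4, N1, N7, C9 and C3 form a ring of five atoms. The saddle point and the minima on both sides were optimised at B3LYP-D3(BJ)/def2-SVP, and every other level we write down today is a single point on those structures.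

So we have two open questions. How high is this saddle point, and how far does that number differ from level to level? For our starting entry, unless something else is named, barriers are counted from the separated molecules and given in electronic energy, in the gas phase, at B3LYP-D3(BJ)/def2-SVP. The calculation gives a barrier that comes to 13.8 kcal/mol in electronic energy above the separated molecules at B3LYP-D3(BJ)/def2-SVP in the gas phase.

Now we go through the single points, one name at a time. Our opening entry is a barrier that comes to 20.5 kcal/mol in electronic energy above the separated molecules at B3LYP/6-31G(d)//B3LYP-D3(BJ)/def2-SVP in the gas phase. We keep the basis set and change the functional. The board now carries a barrier that comes to 17.6 kcal/mol in electronic energy above the separated molecules at M06-2X/6-31G(d)//B3LYP-D3(BJ)/def2-SVP in the gas phase. Then we keep the functional and change the basis set. This entry is a barrier that comes to 23.8 kcal/mol in electronic energy above the separated molecules at M06-2X/def2-TZVP//B3LYP-D3(BJ)/def2-SVP in the gas phase. Two levels remain to be written down. One of them yields a barrier that comes to 17.9 kcal/mol in electronic energy above the separated molecules at ωB97X-D/def2-SVP//B3LYP-D3(BJ)/def2-SVP in the gas phase. The last one yields a barrier that comes to 21.1 kcal/mol in electronic energy above the separated molecules at ωB97M-V/def2-TZVP//B3LYP-D3(BJ)/def2-SVP in the gas phase.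

What about the other end of the step, the product against the starting molecules? At the geometry's own level we write a -28.0 kcal/mol reaction energy in electronic energy between the separate, relaxed molecules of the two sides at B3LYP-D3(BJ)/def2-SVP in the gas phase. Beside it goes a -20.5 kcal/mol reaction energy in electronic energy between the separate, relaxed molecules of the two sides at B3LYP/6-31G(d)//B3LYP-D3(BJ)/def2-SVP in the gas phase. The next line holds a -35.9 kcal/mol reaction energy in electronic energy between the separate, relaxed molecules of the two sides at M06-2X/6-31G(d)//B3LYP-D3(BJ)/def2-SVP in the gas phase. Below that we note a -26.8 kcal/mol reaction energy in electronic energy between the separate, relaxed molecules of the two sides at M06-2X/def2-TZVP//B3LYP-D3(BJ)/def2-SVP in the gas phase. Then comes a -35.1 kcal/mol reaction energy in electronic energy between the separate, relaxed molecules of the two sides at ωB97X-D/def2-SVP//B3LYP-D3(BJ)/def2-SVP in the gas phase. The column closes with a -30.2 kcal/mol reaction energy in electronic energy between the separate, relaxed molecules of the two sides at ωB97M-V/def2-TZVP//B3LYP-D3(BJ)/def2-SVP in the gas phase.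

Now we return to the barriers and set each one against the entry we started from, in the same order as before. We open the comparison with the entry on the small Pople basis set. With B3LYP-D3(BJ)/def2-SVP as the reference, B3LYP/6-31G(d)//B3LYP-D3(BJ)/def2-SVP gives a barrier, counted from the separated molecules, that is 6.7 kcal/mol higher, in electronic energy in the gas phase (this shift includes the effect of dropping the dispersion correction). The second line of this column is computed the same way. With B3LYP-D3(BJ)/def2-SVP as the reference, M06-2X/6-31G(d)//B3LYP-D3(BJ)/def2-SVP gives a barrier, counted from the separated molecules, that is 3.8 kcal/mol higher, in electronic energy in the gas phase. We move to the third line. With B3LYP-D3(BJ)/def2-SVP as the reference, M06-2X/def2-TZVP//B3LYP-D3(BJ)/def2-SVP gives a barrier, counted from the separated molecules, that is 10.0 kcal/mol higher, in electronic energy in the gas phase. Two lines are left on the board. With B3LYP-D3(BJ)/def2-SVP as the reference, ωB97X-D/def2-SVP//B3LYP-D3(BJ)/def2-SVP gives a barrier, counted from the separated molecules, that is 4.1 kcal/mol higher, in electronic energy in the gas phase. And for the last name in our column, with B3LYP-D3(BJ)/def2-SVP as the reference, ωB97M-V/def2-TZVP//B3LYP-D3(BJ)/def2-SVP gives a barrier, counted from the separated molecules, that is 7.3 kcal/mol higher, in electronic energy in the gas phase.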